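Bonds at stake in `CC(C)[C:1]#[N+:3][O-:6].C[C:4](F)=[CH2:8]>>CC(C)[C:1]1=[N:3][O:6][CH2:8][C@:4]1(C)F`: C1-C4 forms, O6-C8 forms, C1-N3 goes from triple to double, and C4-C8 goes from double to single.

The step drawn here, read from left to right, is a 1,3-dipolar cycloaddition of a nitrile oxide to an alkene.

Notes to self, one molecule at a time. The nitrile oxide is `CC(C)[C:1]#[N+:3][O-:6]`. Its working part is the chain C1, N3, O6: C1 is triple-bonded to N3, N3 carries the formal positive charge, and O6 carries the formal negative charge and is singly bonded to N3. N3 has C1 and O6 as its two neighbours, and O6 has N3 as its one neighbour. C1 bears an isopropyl group, whose attached carbon holds two methyl groups and one hydrogen.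

The alkene is `C[C:4](F)=[CH2:8]`. C4 and C8 are joined by the double bond. C8 is a methylene end with two hydrogens. C4 bears a fluorine and a methyl group, so both substituents of the alkene sit on the same carbon.

The pairing as drawn: C1, the carbon of the nitrile oxide, goes to the substituted alkene carbon C4, and O6 goes to the methylene end C8.

The product is `CC(C)[C:1]1=[N:3][O:6][CH2:8][C@:4]1(C)F`. Going round its ring of five atoms: C1, N3, O6, C8, C4, and back to C1. The formal charges are gone from the drawing. C1 keeps its isopropyl group and is now double-bonded to N3 inside the ring. O6 has two neighbours now, N3 and C8. C8 is a ring methylene between O6 and C4. C4 now has four different neighbours: C1, C8, the fluorine and the methyl group. It is drawn as a stereocentre with one defined configuration, and it stands directly beside C1, which bears the isopropyl group. So the fluorine, the methyl group and the isopropyl group all end up on two adjacent ring carbons. N3-O6 is drawn single on both sides.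

At the saddle point the reacting atoms C1, N3, O6, C8 and C4 form a ring of five atoms.

A bond's progress is the share made of its change in Wiberg bond order from end to end of the path; the energies, electronic, in the gas phase, at B3LYP-D3(BJ)/def2-SVP, count from the complex of the two partners.

This step's barrier is 21.1 kcal/mol and its reaction energy -32.4 kcal/mol.

The saddle point has C1-C4 at 2.16 Å (bond order 0.32) and O6-C8 at 2.27 Å (bond order 0.26).

31%: so far, on the mean, the two forming bonds have come at the saddle point; over 1,461 steps of the class, computed alike, the median is 26%, and the middle eight tenths run from 21% to 31%: this step lies at the upper edge of that span.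

Cut in two at their median reaction energy, -34.6 kcal/mol, these steps part so: the more downhill half has its saddle points at a median of 24%, the other half at 29%: in this class the bonds have come less far at the saddle points of the more downhill steps; this step is of the less downhill half.

Three classes computed alike, in the order of their median reaction energies, each with that median and with the median of how far the bonds have come at its saddle points: this step's class, 1,461 steps: -34.6 kcal/mol, 26%; a rearrangement of an isocyanide to a nitrile, 195 steps: -19.3 kcal/mol, 61%; a loss of carbon monoxide from a pyrrole-2,3-dione to an imidoylketene, 49 steps: +39.7 kcal/mol, 75%. On the same geometries the more reliable ωB97M-V/def2-TZVP puts this step's reaction energy about 6 kcal/mol lower than B3LYP-D3(BJ)/def2-SVP does, which would make it about -38 kcal/mol. At ωB97M-V/def2-TZVP the median reaction energy for this step's class would be about -45 kcal/mol in place of -34.6 kcal/mol. At ωB97M-V/def2-TZVP the median reaction energy for the loss of carbon monoxide from a pyrrole-2,3-dione to an imidoylketene would be about +31 kcal/mol in place of +39.7 kcal/mol.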